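Start with the two molecules on the left and with what sits on the atoms that react: `C[S:7]C(F)(F)F.O=[N+]([O-])c1cccc([C:1](=[O:4])[O:8][OH:9])c1>>C[S@@:7](C(F)(F)F)=[O:9].O=[N+]([O-])c1cccc([C:1]([OH:4])=[O:8])c1`. As drawn, from left to right, this step is an oxidation of a sulfide or thiophene at sulfur by a peracid. The sulfide has its sulfur, S7, between two carbon groups, a methyl group on one side and a trifluoromethyl group on the other, and S7 carries no other substituent. The three fluorines are on the carbon attached to S7, and none is on the sulfur itself. The peracid is built on a benzene ring that carries two substituents, meta to each other: a nitro group and the peroxy acid group. The nitro group is bonded to the ring and to none of the reacting atoms. C1 is the carbon attached to the ring. It has a double bond to O4 and a single bond to O8. O8 is joined to O9 through the peroxide link, and O9 carries H9 at the end of the chain.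

Reading across the arrow, two bonds form and two break. S7-O9 forms, which hands the outer peroxide oxygen over to the sulfur, and O9-O8 breaks. O9-H9 breaks and H9-O4 forms, which moves the hydrogen from the outer peroxide oxygen onto the carbonyl oxygen O4. Two other bonds change their order at C1: O8-C1 rises to a double bond, and C1-O4 drops to a single bond. The products are a sulfoxide, with O9 doubly bonded to S7 as drawn, and a carboxylic acid whose carbonyl oxygen is O8 and whose hydroxyl oxygen is O4.

Gas phase, electronic energies, barriers from the separated molecules; the geometries come from B3LYP-D3(BJ)/def2-SVP. 23.1 kcal/mol at M06-2X/def2-TZVP, 19.9 kcal/mol at ωB97M-V/def2-TZVP: this step's barrier moves by -3.2 kcal/mol between the two. Of its class 56 steps are computed alike: for them that move has a median of -3.1 kcal/mol, and eight of ten lie between -3.6 kcal/mol and -2.9 kcal/mol: this step lies inside that span. In eight of ten or more of these steps the class's median, added to the barrier at M06-2X/def2-TZVP, gave the barrier at ωB97M-V/def2-TZVP to within 0.5 kcal/mol: on a next step of the class computed alike allow for that much. On this step itself 23.1 kcal/mol with the median added gives 20.0 kcal/mol, 0.1 kcal/mol from the 19.9 kcal/mol at ωB97M-V/def2-TZVP: within that allowance.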